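What could the forecaster see? Only the drawn structures, the list of changing bonds, and the questions put to it. It saw no energy, no length, no bond order. I work from the same drawings.

The reactant is `C#[C:2][C:9](=O)[NH:1][C:8](N)=O`. The products are `C#[C:2][C:8](N)=O` and `O=[C:9]=[NH:1]`. I read off the bonds. C2 is the alkynyl carbon, and in the reactant it is bonded to C9. C9 is bonded to N1, and N1 to C8. C8 bears the amino group. In the products C2 is bonded to C8. So C8-C2 forms. C9-C2 breaks. N1-C8 breaks. The reacting atoms C2, C9, N1 and C8 form a ring of four atoms at the transition state.

Now the forecast. The forecaster reasoned that two sigma bonds are given up for one new one, with a new pi bond in the nitrogen-bearing fragment as the only compensation. It reasoned that no hydrogen helps to carry the change, so the orbital overlap in the small ring should be poor and the barrier should be that of a four-centre carbon shift with fragmentation. The forecaster thought that the alkynyl carbon would be a good migrating group. The forecaster pictured the carbamoyl carbon as a cation-like centre supported by its amino group, and it expected both features to take something off the barrier. For the geometry, the forecaster argued that the small ring would keep C2 and C8 close, so the new bond should be of moderate length at the saddle point. It expected N1-C8 to be strongly stretched there. The forecaster assumed an energy cost for the step, and it concluded that the transition state should be late.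

Bond orders (Wiberg, IAO basis) and IAO charges are ours, at B3LYP-D3(BJ)/def2-SVP on the geometries of the RGD1 data set. The saddle point and the energies are that set's own: electronic energies at B3LYP-D3/TZVP in the gas phase, each side as the set optimised it, each molecule on its own. The set assigned the saddle point to this reaction with a trained classifier, and it reports no path followed from it at a DFT level.

I take the geometry before anything else. For the new bond, the optimised saddle point has a C8-C2 distance of 1.82 Å at the transition state. On that length: the forecast of 2.00 Å for C8-C2 is 0.18 Å longer than the calculated value. Next I look at the bond from nitrogen to the carbamoyl carbon, where the structure has an N1-C8 distance of 2.19 Å. The forecast of 2.10 Å for N1-C8 is 0.09 Å shorter than the calculated value and counts as a hit. The third bond I note for completeness, with a C9-C2 distance of 1.60 Å.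

How high is the climb? The calculation gives a 79.3 kcal/mol barrier above the reactant. For this energy, the blind forecast of 80.0 kcal/mol for the barrier lies 0.7 kcal/mol over the calculated value and counts as a hit. The two sides differ by a reaction energy of 19.6 kcal/mol. The way back has a reverse barrier of 59.6 kcal/mol above the separate products.

How far has each bond come? By bond order, C8-C2 has made 48% of its change in bond order at the transition state, and C9-C2 has made 26% of its change in bond order. Also, N1-C8 has made 79% of its change in bond order. I commit to the mean as my single measure: on average the three forming and breaking bonds stand at 51% of their change in bond order. Where the saddle point stands between the two sides: the blind forecast that the transition state would be late does not hold: the saddle point is central.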